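In `[CH3:7][OH:4].CCOC[CH:3]=[O:2]>>[CH2:7]=[O:4].CCOC[CH2:3][OH:2]`, two bonds have to be made, H7-C3 and H4-O2, and two have to be broken, H7-C7 and O4-H4. As drawn, from left to right, this step is an uncatalysed transfer of two hydrogens from an alcohol to a carbonyl group.

What does the alcohol bring to the step? It is methanol, `[CH3:7][OH:4]`. Its carbon, C7, bears three hydrogens, and H7 is the one that leaves. C7 has a single bond to O4, and O4 bears H4. Beyond these atoms the molecule has nothing: C7 carries no carbon group, and O4 carries nothing apart from C7 and H4.

What receives the two hydrogens? The carbonyl partner is ethoxyacetaldehyde, `CCOC[CH:3]=[O:2]`. C3 is an aldehyde carbon, with a double bond to O2, one hydrogen of its own and one methylene group. That methylene group carries an ether oxygen, and an ethyl group stands on that oxygen. O2 bears nothing apart from C3. The ethoxy group stands one carbon away from C3, and none of its bonds changes.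

Where does each hydrogen go? H7 passes from carbon to carbon, from C7 to C3. H4 passes from oxygen to oxygen, from O4 to O2. Both transfers belong to this one step as drawn, and all four species are neutral.

What is new in the products? C7-O4 rises to a double bond, and C3-O2 drops to a single bond. The alcohol has become formaldehyde, `[CH2:7]=[O:4]`, with two hydrogens on C7. The aldehyde has become ethoxyethanol, `CCOC[CH2:3][OH:2]`, in which C3 is a methylene carbon holding the former H7 and O2 is a hydroxyl oxygen holding the former H4.

Geometries from B3LYP-D3(BJ)/def2-SVP; on them electronic energies in the gas phase, barriers from the separated molecules. Between M06-2X/def2-TZVP and ωB97M-V/def2-TZVP this step's barrier moves by +1.8 kcal/mol: from 28.3 kcal/mol to 30.1 kcal/mol. Over 123 steps of the class, computed alike, that change has a median of +1.3 kcal/mol; its middle eight tenths run from +1.0 kcal/mol to +1.6 kcal/mol: this step lies over the upper end of that span. The barrier at M06-2X/def2-TZVP with the class's median added came within 0.3 kcal/mol of the barrier at ωB97M-V/def2-TZVP in eight of ten or more of these steps: allow for as much on a next step of the class. For this step the sum did not come within the allowance: 29.6 kcal/mol, 0.5 kcal/mol from its barrier at ωB97M-V/def2-TZVP; with nothing added the two barriers lie 1.8 kcal/mol apart; this step is itself among the 123 steps counted.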